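Two bonds have to break in `COc1ccccc1[C:8]1=[CH:1][CH2:7][O:2][S@@:9](=O)[CH2:5]1>>COc1ccccc1[C:8]([CH:1]=[CH2:7])=[CH2:5].O=[S:9]=[O:2]`: C5-S9 and C7-O2. Reading the left side the way I read any ring, it runs C8, C1, C7, O2, S9, C5, six members in all, with the methoxyphenyl group on C8 and a further oxygen on S9. On the right side the carbon chain stands open: C5-C8 rises to a double bond, C1-C7 rises to a double bond, and C8-C1 drops to a single bond. O2-S9 rises to a double bond as well. The sulfur leaves with both its oxygens.

The step drawn here, read from left to right, is a retro-hetero-Diels-Alder loss of sulfur dioxide from a sultine to a diene.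

The calculation located a saddle point for this step, where the reacting atoms form a ring of six atoms in an endo shape. The saddle point and the minima on both sides were optimised at B3LYP-D3(BJ)/def2-SVP, and every other level named here is a single point on those structures. How high is the barrier? How large is the reaction energy? And how far apart do those numbers sit from one level to the next?

Energies are given in electronic energy at B3LYP-D3(BJ)/def2-SVP in the gas phase, unless something else is named, and a barrier is counted from the reactant at its lowest located minimum. At the level of the geometries, the step needs a barrier in electronic energy above the reactant at its lowest located minimum at B3LYP-D3(BJ)/def2-SVP in the gas phase that comes to 19.6 kcal/mol. The same level assigns the whole step a reaction energy of 17.7 kcal/mol in electronic energy between the separate, relaxed molecules of the two sides at B3LYP-D3(BJ)/def2-SVP in the gas phase.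

Now keep the basis set and switch the dispersion term off. That single point gives a barrier in electronic energy above the reactant at its lowest located minimum at B3LYP/def2-SVP//B3LYP-D3(BJ)/def2-SVP in the gas phase that comes to 21.9 kcal/mol. At B3LYP-D3(BJ)/def2-SVP, in electronic energy, the D3(BJ) dispersion term lowers the barrier, counted from the reactant at its lowest located minimum, by 2.3 kcal/mol. For the whole step, the same level has a reaction energy of 11.7 kcal/mol in electronic energy between the separate, relaxed molecules of the two sides at B3LYP/def2-SVP//B3LYP-D3(BJ)/def2-SVP in the gas phase.

Next, switch the dispersion term back on and exchange the basis set. One choice yields a barrier in electronic energy above the reactant at its lowest located minimum at B3LYP-D3(BJ)/6-31G(d)//B3LYP-D3(BJ)/def2-SVP in the gas phase that comes to 18.9 kcal/mol. Its figure for the whole step is a reaction energy of 16.7 kcal/mol in electronic energy between the separate, relaxed molecules of the two sides at B3LYP-D3(BJ)/6-31G(d)//B3LYP-D3(BJ)/def2-SVP in the gas phase. Set against B3LYP-D3(BJ)/def2-SVP, B3LYP-D3(BJ)/6-31G(d)//B3LYP-D3(BJ)/def2-SVP moves the barrier, counted from the reactant at its lowest located minimum, by 0.7 kcal/mol, which counts as about the same, both in electronic energy in the gas phase.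

A second basis set comes with a barrier in electronic energy above the reactant at its lowest located minimum at B3LYP-D3(BJ)/def2-TZVP//B3LYP-D3(BJ)/def2-SVP in the gas phase that comes to 15.6 kcal/mol. Beside it stands a reaction energy of 7.1 kcal/mol in electronic energy between the separate, relaxed molecules of the two sides at B3LYP-D3(BJ)/def2-TZVP//B3LYP-D3(BJ)/def2-SVP in the gas phase. Set against B3LYP-D3(BJ)/def2-SVP, B3LYP-D3(BJ)/def2-TZVP//B3LYP-D3(BJ)/def2-SVP lowers the barrier, counted from the reactant at its lowest located minimum, by 3.9 kcal/mol, both in electronic energy in the gas phase.

Finally, the basis set stays as it was in that last single point and the functional itself is exchanged. This brings a barrier in electronic energy above the reactant at its lowest located minimum at PBE0-D3(BJ)/def2-TZVP//B3LYP-D3(BJ)/def2-SVP in the gas phase that comes to 21.8 kcal/mol. With it comes a reaction energy of 16.0 kcal/mol in electronic energy between the separate, relaxed molecules of the two sides at PBE0-D3(BJ)/def2-TZVP//B3LYP-D3(BJ)/def2-SVP in the gas phase. Set against B3LYP-D3(BJ)/def2-SVP, PBE0-D3(BJ)/def2-TZVP//B3LYP-D3(BJ)/def2-SVP raises the barrier, counted from the reactant at its lowest located minimum, by 2.3 kcal/mol, both in electronic energy in the gas phase.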